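`C[Si](C)(C)[C@H:4]([CH2:8][CH:5]=[CH2:7])[C:1](F)=[CH2:6]`

In the reactant the trimethylsilyl group stands on C4, which also carries one hydrogen, and the fluorine stands on the neighbouring C1. C1 is doubly bonded to C6, a methylene end. The third substituent on C4 is a three-carbon chain: the methylene C8, then C5, then C7, with a double bond between C5 and C7 at its terminus. The six carbons C6, C1, C4, C8, C5 and C7 thus make up an open chain with a double bond at each end. C6, C8, C5 and C7 carry only hydrogens beyond their carbon neighbours.

The reaction as drawn is `C[Si](C)(C)[C@H:4]([CH2:8][CH:5]=[CH2:7])[C:1](F)=[CH2:6]>>C[Si](C)(C)/[CH:4]=[C:1](\F)[CH2:6][CH2:7][CH:5]=[CH2:8]`. Comparing the two sides, C7-C6 forms and C8-C4 breaks. C4-C1 rises to a double bond, C5-C8 rises to a double bond, C1-C6 drops to a single bond, and C7-C5 drops to a single bond. The trimethylsilyl group stays on C4 and the fluorine on C1, and in the product these two carbons share a double bond.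

As drawn, from left to right, this step is a Cope rearrangement. The path runs in one stage. At the saddle point the reacting atoms form a ring of six atoms, and these lie roughly as in the chair form of cyclohexane. What the structures leave open is how high the path climbs, where along it the saddle point lies, and how much energy separates the two ends.

In what follows, unless the sentence names something else, read every energy as electronic energy at B3LYP-D3(BJ)/def2-SVP in the gas phase and every barrier as measured from the minimum at the reactant end of the path. For the bonds, the charges are IAO charges and the bond orders are of Wiberg's kind, in the IAO basis.

On the computed path, the atoms to look at are those of C7-C6 and C8-C4: at 5% of the stretch of the path in which the bonds change, the electronic energy at B3LYP-D3(BJ)/def2-SVP in the gas phase is 12.3 kcal/mol above the minimum at the reactant end of the path, with C7-C6 at 2.59 Å (bond order 0.06), C8-C4 at 1.62 Å (0.91). Where does the transition state lie? The transition state comes at 49% of the stretch of the path in which the bonds change. How far have the bonds changed at that point? The two forming and breaking bonds have made 48% of their change in bond order at the transition state, on average: by that measure (under 40% early, over 60% late) it is central; where it lies on the way, in per cent of the stretch, is another measure. How high does this saddle point stand? The calculation gives a 30.1 kcal/mol barrier in electronic energy above the minimum at the reactant end of the path at B3LYP-D3(BJ)/def2-SVP in the gas phase. Beside it stands a 35.9 kcal/mol barrier in electronic energy above the minimum at the reactant end of the path at ωB97M-V/def2-TZVP//B3LYP-D3(BJ)/def2-SVP in the gas phase.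

Back at C7-C6 and C8-C4, on the other side of the saddle point, at 98% of the stretch of the path in which the bonds change, the electronic energy at B3LYP-D3(BJ)/def2-SVP in the gas phase is 8.7 kcal/mol above the minimum at the reactant end of the path, with C7-C6 at 1.59 Å (bond order 0.93), C8-C4 at 2.58 Å (0.06). From the point at 98% of that stretch the energy has 12.2 kcal/mol yet to fall to the minimum at the product end of the path. The step as a whole carries a -3.5 kcal/mol reaction energy in electronic energy between the minima at the two ends of the path at B3LYP-D3(BJ)/def2-SVP in the gas phase.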